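`Cc1ccc(/[CH:7]=[CH:5]\[O:6][CH2:3][CH:9]=[CH2:4])cc1`

You have one bond to make, C7-C4, and one to break, O6-C3, and the reaction as drawn is `Cc1ccc(/[CH:7]=[CH:5]\[O:6][CH2:3][CH:9]=[CH2:4])cc1>>Cc1ccc([C@H:7]([CH2:4][CH:9]=[CH2:3])[CH:5]=[O:6])cc1`. As drawn, from left to right, this step is a Claisen-type [3,3]-sigmatropic rearrangement of an allyl vinyl or allyl aryl ether, sulfide or amine.

What is the reactant? It is an ether: O6 links C5, an alkene carbon of the vinyl unit, to C3, the methylene carbon of the allyl unit. What does the vinyl unit carry? C5 bears one hydrogen, and C7 bears one hydrogen and a benzene ring, and that ring has a methyl group para to C7. The double bond C7-C5 is drawn with the ring and O6 on the same side. The allyl unit runs from C3 through C9, which bears one hydrogen, to the terminal methylene carbon C4, and C9-C4 is its double bond.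

Now look at the atoms between the two bonds you started with. C7-C5 drops to a single bond, and C5-O6 rises to a double bond. C9-C4 drops to a single bond, and C3-C9 rises to a double bond. At the saddle point, the reacting atoms C7, C5, O6, C3, C9 and C4 form a ring of six atoms, a chair.

And what do you hold in the product? An aldehyde: O6 is now the carbonyl oxygen on C5. C7 is a stereocentre bearing hydrogen, the aryl ring, the aldehyde carbon C5 and, through the new bond, C4, which is now the methylene carbon of an allyl group with C3 as its terminal alkene carbon.

The geometries come from B3LYP-D3(BJ)/def2-SVP; the barriers, electronic energies in the gas phase, count from the reactant at its lowest located minimum. This step's barrier reads 24.8 kcal/mol at B3LYP-D3(BJ)/def2-SVP and 31.0 kcal/mol at ωB97M-V/def2-TZVP, a move by +6.2 kcal/mol. The 2,091 steps of its class computed alike show +6.1 kcal/mol in the median for that change, eight of ten between +4.8 kcal/mol and +7.6 kcal/mol: this step lies inside that span. For a next step of this class computed alike: add the class's median to the barrier at B3LYP-D3(BJ)/def2-SVP and allow for 1.5 kcal/mol: so near the sum came to the barrier at ωB97M-V/def2-TZVP in eight of ten or more of these steps. For this step too the sum came within the allowance: 30.9 kcal/mol, 0.1 kcal/mol from its barrier at ωB97M-V/def2-TZVP.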